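We begin with what the forecaster had in front of it: the two structures, the bonds that change, the level, the medium and the question, with no number of the calculation anywhere. It could count atoms and read connections; it could see no energy, no distance and no saddle point. Let us put the step on the board: `C1C[N+:8]([O-:2])=[CH:5]C1.c1cc([C:4]#[CH:3])co1>>c1cc([C:4]2=[CH:3][O:2][N:8]3CCC[C@@H:5]32)co1`. The step drawn here, read from left to right, is a 1,3-dipolar cycloaddition of a nitrone to an alkyne. Partner A is `[O-:2][N+:8]1=[CH:5]CCC1`, which bears O2, C5 and N8, and partner B is `[CH:3]#[C:4]c1ccoc1`, which bears C3 and C4.

Let us read the drawing slowly. In partner A, a five-membered ring holds N8, and N8 carries O2 and a double bond to C5. In partner B, C4 and C3 share a triple bond; C3 is the terminal carbon and C4 carries the furan ring. On the product side C5-C4 and O2-C3 are new bonds, so a new five-membered ring of C5, C4, C3, O2 and N8 closes, fused to the old ring along C5-N8. C5-N8 drops to a single bond, and C4-C3 is drawn double.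

Now the forecast, from those drawings alone. The forecaster reasoned that the furan ring should polarise the triple bond and leave C3 as its nucleophilic end. O2 should be the nucleophilic end of the dipole, so joining it to C3 would be a mismatch. The forecaster argued that C5 must also approach the substituted carbon C4. Both effects should make this the less favourable orientation, and the barrier should be raised accordingly. The forecaster expected C5-C4 at the substituted carbon to be the longer of the two forming bonds at the transition state. The forecaster reasoned that the step should be strongly exothermic, and that the transition state should therefore lie early.

Now we go to the calculation, and we fix the terms for its energies: the level is ωB97M-V/def2-TZVP//B3LYP-D3(BJ)/def2-SVP in the gas phase, the energies are given in electronic energy and a barrier is counted from the separated molecules, unless something else is named. We take the climb apart before we quote it. The 13.9 kcal/mol of electronic energy to distort partner A, the 11.5 kcal/mol of electronic energy to distort partner B and the electronic interaction energy of -16.3 kcal/mol between them add up to the barrier of 9.1 kcal/mol in electronic energy above the separated molecules at B3LYP-D3(BJ)/def2-SVP in the gas phase. The electronic distortion energy of partner B at B3LYP-D3(BJ)/def2-SVP in the gas phase, 11.5 kcal/mol, is smaller than that of partner A, 13.9 kcal/mol. The figure we carry on with is a barrier of 13.5 kcal/mol above the separated molecules, in electronic energy at ωB97M-V/def2-TZVP//B3LYP-D3(BJ)/def2-SVP in the gas phase. The blind forecast of 16.5 kcal/mol for the barrier in electronic energy above the separated molecules at ωB97M-V/def2-TZVP//B3LYP-D3(BJ)/def2-SVP in the gas phase came out 3.0 kcal/mol too high. The whole step comes with a reaction energy of -50.3 kcal/mol between the separate, relaxed molecules of the two sides, in electronic energy at ωB97M-V/def2-TZVP//B3LYP-D3(BJ)/def2-SVP in the gas phase.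

We turn to the geometry of the saddle point. The optimised structure has a C5-C4 distance of 2.25 Å at the transition state. The forecast of 2.30 Å for C5-C4 came out 0.05 Å too long, which counts as a hit. Across the ring, the other new bond comes in with an O2-C3 distance of 1.98 Å. The forecast of 2.15 Å for O2-C3 came out 0.17 Å too long. For scale, we write beside them a C5-C4 distance of 1.51 Å at the product end of the path and an O2-C3 distance of 1.35 Å.

How far have the bonds come? We need our definitions for that: the charges are IAO charges and the bond orders are of Wiberg's kind, in the IAO basis, at B3LYP-D3(BJ)/def2-SVP. At the saddle point the board now carries a bond order of 0.30 for C5-C4 at the transition state and a bond order of 0.39 for O2-C3. Among the old bonds we read a bond order of 1.38 for C5-N8, a bond order of 2.42 for C4-C3 and a bond order of 1.21 for O2-N8. We stay at the saddle point for the charge, and ask which partner gives and which takes: partner A has given up 0.09 e of charge at the transition state, and partner B has taken up 0.09 e of charge at the transition state. Back to the new bonds. C5-C4 has covered 31% of the way to its product bond order at the transition state, and O2-C3 has covered 35% of the way to its product bond order. On average the two forming bonds stand at 33% of their change in bond order. As for where the saddle point falls on the path, the blind forecast that the transition state would be early holds: the saddle point is early.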